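`O=S(=O)(c1ccccc1)[N:2]=[N+:3]=[N-:9].CC(=O)O[CH:8]=[CH2:1]`

Five atoms form the ring in which the bonds change at the transition state. Three are nitrogens: N2, N3 and N9 of `O=S(=O)(c1ccccc1)[N:2]=[N+:3]=[N-:9]`. Two are carbons: C8 and C1 of `CC(=O)O[CH:8]=[CH2:1]`. I read the labels off with care. N2 carries the phenylsulfonyl group. N3 is the central nitrogen, with the formal plus charge. N9 is the terminal nitrogen, with the formal minus charge. C8 carries the oxygen of the ester group. C1 is the bare methylene end.

Each molecule has two ends to offer, so two pairings exist. One pairing joins N2 to C8 and N9 to C1: `O=S(=O)(c1ccccc1)[N:2]=[N+:3]=[N-:9].CC(=O)O[CH:8]=[CH2:1]>>CC(=O)O[C@@H:8]1[N:2](S(=O)(=O)c2ccccc2)[N:3]=[N:9][CH2:1]1`. I call it the substituted carbon at substituted nitrogen path. The other pairing joins N2 to C1 and N9 to C8: `O=S(=O)(c1ccccc1)[N:2]=[N+:3]=[N-:9].CC(=O)O[CH:8]=[CH2:1]>>CC(=O)O[C@H:8]1[N:9]=[N:3][N:2](S(=O)(=O)c2ccccc2)[CH2:1]1`. That is the substituted carbon at terminal nitrogen path. The new bonds are N2-C8 and N9-C1 on one path, N2-C1 and N9-C8 on the other. On both paths C8-C1 drops to a single bond, and N2-N3 drops to a single bond. Every atom stays, and each product is a ring of five atoms: `CC(=O)O[C@H:8]1[CH2:1][N:9]=[N:3][N:2]1S(=O)(=O)c1ccccc1` or `CC(=O)O[C@@H:8]1[CH2:1][N:2](S(=O)(=O)c2ccccc2)[N:3]=[N:9]1`. In the one, C8 holds N2 and the ester oxygen. In the other, C8 holds N9 and the ester oxygen, and C1 holds N2.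

Three things are open. Which pairing has the lower barrier? How far has each new bond come at each transition state? What charge does N2 carry there?

I need my terms before I measure anything: by bond order is meant the Wiberg bond order in the IAO basis, by charge the IAO charge, at B3LYP-D3(BJ)/def2-SVP.

I take the substituted carbon at substituted nitrogen path now. How far has the bond at the sulfonyl nitrogen come? N2-C8 has covered 27% of the way to its product bond order at the transition state of the substituted carbon at substituted nitrogen path. And the bond at the terminal nitrogen? N9-C1 has covered 45% of the way to its product bond order at the transition state of the substituted carbon at substituted nitrogen path. I set the two side by side. At the transition state of the substituted carbon at substituted nitrogen path, N2-C8 is less advanced than N9-C1.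

I turn to the substituted carbon at terminal nitrogen path and ask the same thing. Here the sulfonyl nitrogen meets C1. N2-C1 has covered 34% of the way to its product bond order at the transition state of the substituted carbon at terminal nitrogen path. The terminal nitrogen meets C8. N9-C8 has covered 35% of the way to its product bond order. I compare again. At the transition state of the substituted carbon at terminal nitrogen path, N9-C8 and N2-C1 are about equally far along.

Where do both saddles stand along their paths? The transition state is early in both paths.

Now the heights: barriers are counted from the separated molecules; unless something else is named they are given in electronic energy, in the gas phase, at ωB97M-V/def2-TZVP//B3LYP-D3(BJ)/def2-SVP. Both paths start from the same two molecules, so one scale serves. I put the two saddles on it. From the substituted carbon at substituted nitrogen path to the substituted carbon at terminal nitrogen path the barrier in electronic energy above the separated molecules at ωB97M-V/def2-TZVP//B3LYP-D3(BJ)/def2-SVP in the gas phase goes up by 5.2 kcal/mol, from 16.9 kcal/mol to 22.1 kcal/mol. I commit to what the calculation says here: the substituted carbon at substituted nitrogen path is favoured over the substituted carbon at terminal nitrogen path, of the paths computed.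

A second pair of barriers belongs beside these. The barrier in electronic energy above the separated molecules at B3LYP-D3(BJ)/def2-SVP in the gas phase on the substituted carbon at terminal nitrogen path, 15.0 kcal/mol, is higher than that on the substituted carbon at substituted nitrogen path, 8.1 kcal/mol. Then I look at the two products. The reaction energy in electronic energy between the separate, relaxed molecules of the two sides at ωB97M-V/def2-TZVP//B3LYP-D3(BJ)/def2-SVP in the gas phase on the substituted carbon at substituted nitrogen path, -31.7 kcal/mol, is lower than that on the substituted carbon at terminal nitrogen path, -29.6 kcal/mol.

I come back to the ring atoms at the two saddles. The first saddle shows N9 with a charge of -0.13 e at the transition state of the substituted carbon at substituted nitrogen path, C8 with a charge of 0.11 e and C1 with a charge of -0.30 e. The second saddle shows N9 with a charge of -0.15 e at the transition state of the substituted carbon at terminal nitrogen path, C1 with a charge of -0.25 e and C8 with a charge of 0.03 e. That leaves N2, the atom that carries the sulfonyl group on both paths. The charge on N2 at the transition state of the substituted carbon at substituted nitrogen path, -0.49 e, is more negative than that at the transition state of the substituted carbon at terminal nitrogen path, -0.43 e. Does the charge on N2 at the transition state go along with the barrier here? In this pair the lower barrier in electronic energy above the separated molecules at ωB97M-V/def2-TZVP//B3LYP-D3(BJ)/def2-SVP in the gas phase goes with the more negative charge on N2 at the transition state.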